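The forecaster thought first of the four-membered ring and of its single bond between the carbonyl carbon and the saturated carbon bearing fluorine.

With labels on the reacting atoms, the step is drawn as `O=[C:8]1[CH:5]=[C:2](F)[C@@H:4]1F>>O=[C:8]=[CH:5]/[C:2](F)=[CH:4]\F`. The step drawn here, read from left to right, is an electrocyclic ring opening of a cyclobutenone to a vinylketene.

What do the drawn structures give? On the left, C8 carries the carbonyl oxygen and is bonded to C5 and C4. C5 is joined by a double bond to C2, which bears one fluorine, and C4 bears the other fluorine and a hydrogen. On the right, no ring remains. C8-C4 breaks, C8-C5 rises to a double bond, C2-C4 rises to a double bond, and C5-C2 drops to a single bond. C8 ends as the central carbon of the ketene unit, between the oxygen and C5. Each fluorine stays on its carbon.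

How high should the climb be? The forecaster reasoned from the fluorine on C4. It mistakenly expected the lone pairs of that fluorine to turn outward during the opening, away from the growing ketene chain; the drawn product has that fluorine cis to the chain, which means an inward turn. It reasoned that the supposed outward turn would lower the barrier against a bare ring. The forecaster expected the fluorine on C2 to have little effect on the cleavage, beyond a mild inductive stiffening. It thought the carbonyl at C8 would lower the barrier as well, because the breaking bond would lie next to a pi-accepting centre. The forecaster reasoned its way to a figure for the barrier from these two effects.

How long should the breaking bond be at the saddle point? The forecaster pictured C8-C4 stretched beyond bonding distance at the transition state. It expected the bond to be not yet gone at that point, and it put a figure on the length.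

Where on the path should the saddle point lie? The forecaster reasoned that the change in bond order would be partway complete there. It concluded that the transition state should be central.

The calculation now takes these questions in turn. The path has a single stage, and the saddle point on it has a single imaginary frequency of 574i cm-1.

The height comes next. For all the energies here, the level is ωB97M-V/def2-TZVP//B3LYP-D3(BJ)/def2-SVP in the gas phase and the energies are given in electronic energy, unless something else is named; a barrier is counted from the minimum at the reactant end of the path. Over this saddle point the calculation gives a 33.5 kcal/mol barrier in electronic energy above the minimum at the reactant end of the path at ωB97M-V/def2-TZVP//B3LYP-D3(BJ)/def2-SVP in the gas phase. The blind forecast of 26.0 kcal/mol for the barrier in electronic energy above the minimum at the reactant end of the path at ωB97M-V/def2-TZVP//B3LYP-D3(BJ)/def2-SVP in the gas phase lies 7.5 kcal/mol under the calculated value.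

The energy balance of the whole step is a 0.3 kcal/mol reaction energy in electronic energy between the minima at the two ends of the path at ωB97M-V/def2-TZVP//B3LYP-D3(BJ)/def2-SVP in the gas phase.

Now the bond that breaks. The optimised structures have C8-C4 measuring 1.58 Å at the reactant end of the path and C8-C4 measuring 2.12 Å at the transition state. The forecast of 2.15 Å for C8-C4 is 0.03 Å longer than the calculated value and counts as a hit.

What happens to the electrons at the two ends of that bond? Bond orders are Wiberg bond orders in the IAO basis and charges are IAO charges, at B3LYP-D3(BJ)/def2-SVP. The carbonyl carbon appears as C8 with a charge of 0.36 e at the reactant end of the path and as C8 with a charge of 0.41 e at the transition state. At the fluorine-bearing end stand C4 with a charge of 0.11 e at the reactant end of the path and C4 with a charge of 0.02 e at the transition state.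

How far have the bonds come at the saddle point? For the bond that breaks, the computed structure has a bond order of 0.39 for C8-C4, and C8-C4 stands at 59% of its change in bond order. The remaining three bonds stand at a bond order of 1.32 for C8-C5, a bond order of 1.28 for C2-C4 and a bond order of 1.37 for C5-C2.

The blind forecast that the transition state would be central holds: the saddle point is central.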